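`O=C(C(F)(F)F)[C:3]#[N+:5][S-:4].C1CC[C:8](=[O:7])C1`

Which bonds have to be made and broken among C3, N5, S4, O7 and C8 in `O=C(C(F)(F)F)[C:3]#[N+:5][S-:4].C1CC[C:8](=[O:7])C1>>O=C(C(F)(F)F)[C:3]1=[N:5][S:4][C:8]2(CCCC2)[O:7]1`?

The step drawn here, read from left to right, is a 1,3-dipolar cycloaddition of a nitrile sulfide to a carbonyl group.

What does each molecule bring to the reacting atoms? One molecule, `O=C(C(F)(F)F)[C:3]#[N+:5][S-:4]`, is the nitrile sulfide. C3 is triply bonded to N5, which carries a formal positive charge, and S4, bonded to N5, carries a formal negative charge. The one other substituent on C3 is a carbonyl group whose carbon holds a trifluoromethyl group. That carbonyl group stands unchanged on both sides of the reaction.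

The other molecule, `C1CC[C:8](=[O:7])C1`, is cyclopentanone, with a ring of five carbon atoms. C8 is its carbonyl carbon, double bonded to O7. The two remaining bonds of C8 go to methylene groups of the ring, and C8 bears no hydrogen.

Which atoms are joined? C3 and S4 are the two ends of the chain of three atoms C3, N5 and S4, and O7 and C8 are the two atoms of the ketone's carbonyl group. C3-O7 forms, and S4-C8 forms. These are two new bonds, and no bond is drawn as breaking.

What becomes of the multiple bonds? C3-N5 is drawn as a triple bond on the left and as a double bond on the right. O7-C8 drops to a single bond. The formal charges on N5 and S4 are absent from the right-hand side.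

What is new in the product, `O=C(C(F)(F)F)[C:3]1=[N:5][S:4][C:8]2(CCCC2)[O:7]1`? A new five-membered ring holds C3, N5, S4, C8 and O7. C8 is a spiro centre, shared with the ring of five carbon atoms, and now bears S4 as well as O7. C3 now bears O7.

Geometries from B3LYP-D3(BJ)/def2-SVP; on them electronic energies in the gas phase, barriers from the separated molecules.

12.3 kcal/mol at B3LYP/def2-SVP, 4.1 kcal/mol at B3LYP-D3(BJ)/def2-SVP: this step's barrier moves by -8.2 kcal/mol between the two.

Among the 42 steps of its class computed alike the median move is -7.5 kcal/mol; between -8.9 kcal/mol and -5.9 kcal/mol lie eight of ten: this step lies inside that span.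

Add the class's median to a barrier at B3LYP/def2-SVP: in eight of ten or more of these steps the sum lay within 1.6 kcal/mol of the barrier at B3LYP-D3(BJ)/def2-SVP; on a next step of the class allow for as much.

For this step the sum is 4.8 kcal/mol and the barrier at B3LYP-D3(BJ)/def2-SVP 4.1 kcal/mol: 0.7 kcal/mol apart, within the allowance; taken as it is, the barrier at B3LYP/def2-SVP misses that at B3LYP-D3(BJ)/def2-SVP by 8.2 kcal/mol; this step is itself among the 42 steps counted.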